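Frontier orbital energies open the reading of this step, drawn as `Clc1ccccc1[N:5]=[N+:9]=[N-:7].CO/[CH:4]=[CH:3]/C=O>>CO[C@H:4]1[N:5](c2ccccc2Cl)[N:9]=[N:7][C@@H:3]1C=O`. Partner A is `[N-:7]=[N+:9]=[N:5]c1ccccc1Cl`, which bears N5, N7 and N9, and partner B is `CO/[CH:4]=[CH:3]/C=O`, which bears C3 and C4. For partner A the calculation places the HOMO of partner A at -6.4 eV at B3LYP-D3(BJ)/def2-SVP and the LUMO of partner A at -1.3 eV at B3LYP-D3(BJ)/def2-SVP. Partner B has the HOMO of partner B at -6.7 eV at B3LYP-D3(BJ)/def2-SVP and the LUMO of partner B at -1.4 eV at B3LYP-D3(BJ)/def2-SVP. Which pairing of a filled orbital on one partner with an empty orbital on the other lies closer in energy? The gap from the HOMO of partner B to the LUMO of partner A at B3LYP-D3(BJ)/def2-SVP, 5.5 eV, is larger than the gap from the HOMO of partner A to the LUMO of partner B at B3LYP-D3(BJ)/def2-SVP, 5.1 eV.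

As drawn, from left to right, this step is a 1,3-dipolar cycloaddition of an azide to an alkene.

The drawn structures set out the bond changes. In partner A the chain of three nitrogen atoms runs N5, N9, N7, with N5 attached to the benzene ring that carries chlorine on the neighbouring ring carbon. In partner B, C4 bears the methoxy group, C3 bears the aldehyde group, and C4-C3 is the double bond. Two bonds form: N5-C4 and N7-C3. C4-C3 drops to a single bond, and N5-N9 drops to a single bond. The drawn product holds a five-membered ring of three nitrogen atoms and two carbon atoms.

Three questions stay open. How long are the new contacts at the saddle point? How far has each bond changed there? Where does the saddle point lie between the two ends of the path?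

The optimised saddle point, with a single imaginary frequency of 368i cm-1, has lengths of 2.04 Å for N5-C4 and 2.11 Å for N7-C3 at the transition state. For comparison, the path ends with N5-C4 at 1.46 Å at the product end of the path and N7-C3 at 1.48 Å. Charges are IAO charges and bond orders are Wiberg bond orders in the IAO basis, at B3LYP-D3(BJ)/def2-SVP. In these terms the two new bonds carry an N5-C4 bond order of 0.37 at the transition state and an N7-C3 bond order of 0.39. Within the nitrogen chain the saddle point has an N5-N9 bond order of 1.36 and an N7-N9 bond order of 2.05. The carbon pair of partner B has a C4-C3 bond order of 1.32. On average the two forming bonds stand at 40% of their change in bond order, and the transition state is early. On the question of stages, the path runs in one stage, with a synchronicity of 0.99 at the transition state.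

What remains is the energy of the climb and of the end point. Energies are given in electronic energy at ωB97X-D/def2-SVP//B3LYP-D3(BJ)/def2-SVP in the gas phase and a barrier is counted from the separated molecules, unless something else is named. How high does the saddle point stand? The calculation gives a barrier of 16.2 kcal/mol at ωB97X-D/def2-SVP//B3LYP-D3(BJ)/def2-SVP in the gas phase, in electronic energy, above the separated molecules. Where does the step end? The path closes with a reaction energy of -27.8 kcal/mol at ωB97X-D/def2-SVP//B3LYP-D3(BJ)/def2-SVP in the gas phase, in electronic energy, between the separate, relaxed molecules of the two sides.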